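Look at the drawing: `O=Cc1ccc([C:8]#[N+:7][S-:9])cc1.Br[C:4]#[CH:3]>>O=Cc1ccc(-[c:8]2[n:7][s:9][cH:3][c:4]2Br)cc1`. The aryl ring with its aldehyde group sits on C8, a bromine sits on C4, and C3 carries a hydrogen. The halogen therefore stands directly on an atom that gains a bond. Two bonds form, C8-C4 and S9-C3, and a five-membered ring closes through C8, N7, S9, C3 and C4. The other member is the same reaction with the chloro partner `[CH:3]#[C:4]Cl`: one halogen on C4 is swapped for another, and nothing else is changed.

What would you say from these structures alone? The forecaster reasoned that bromine would be the poorer lone-pair donor and the more polarizable halogen. It reasoned that the alkyne would then be slightly more electron-poor and more easily deformed. The forecaster argued that the dipole should react best with such a partner. Bromine beside the forming bond should cost a little, and the forecaster judged that this would count for less. The forecaster concluded that the bromo member would have the lower barrier by a slim margin, and that the two barriers would be about the same.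

Barriers are counted from the separated molecules; unless something else is named they are given in electronic energy, in the gas phase, at ωB97M-V/def2-TZVP//B3LYP-D3(BJ)/def2-SVP. The blind forecast that the two barriers would come out about the same does not hold: the barrier in electronic energy above the separated molecules at ωB97M-V/def2-TZVP//B3LYP-D3(BJ)/def2-SVP in the gas phase for the bromo member, 10.9 kcal/mol, is lower than that for the chloro member, 12.0 kcal/mol. As to the size of the gap, the blind forecast of 0.5 kcal/mol for the gap between the two barriers in electronic energy above the separated molecules at ωB97M-V/def2-TZVP//B3LYP-D3(BJ)/def2-SVP in the gas phase came out 0.6 kcal/mol too small. The barrier in electronic energy above the separated molecules at ωB97M-V/def2-TZVP//B3LYP-D3(BJ)/def2-SVP in the gas phase of the bromo member lies 1.1 kcal/mol below that of the chloro member.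

Now take each transition state in turn. For what comes next, the bond orders are of Wiberg's kind, in the IAO basis and the charges are IAO charges, at B3LYP-D3(BJ)/def2-SVP. What charge does C4, the atom that carries the halogen, take on? The charge on C4 at the transition state of the bromo member, -0.22 e, is more negative than that at the transition state of the chloro member, -0.15 e. And the two forming bonds, C8-C4 and S9-C3? At the transition state of the bromo member, S9-C3 and C8-C4 are about equally far along, and at the transition state of the chloro member, S9-C3 and C8-C4 are about equally far along. Where on the path does the saddle point sit? The transition state is early in both members. Turn to the remaining measures: the two members are about the same in the mean share of their change in bond order that the two forming bonds have made, the charge on C8, the charge on S9, the charge on C3 and the synchronicity, all at the transition state.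

Where does the step end? The reaction energy in electronic energy between the separate, relaxed molecules of the two sides at ωB97M-V/def2-TZVP//B3LYP-D3(BJ)/def2-SVP in the gas phase for the chloro member, -91.8 kcal/mol, and that for the bromo member, -91.4 kcal/mol, are about the same. And what do the barriers look like at the level used for the geometries? The barrier in electronic energy above the separated molecules at B3LYP-D3(BJ)/def2-SVP in the gas phase for the chloro member, 8.6 kcal/mol, and that for the bromo member, 7.8 kcal/mol, are about the same.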